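This case opens with the frontier orbitals of the two molecules in `C[C:11]1=[CH:2][CH2:5][CH2:10][CH:13]=[C:1]1C=O.O=C1OC(=O)[CH:7]=[CH:4]1>>C[c:11]1[cH:2][cH:5][cH:10][cH:13][c:1]1C=O.O=C1OC(=O)[CH2:7][CH2:4]1`. Partner A is `C[C:11]1=[CH:2][CH2:5][CH2:10][CH:13]=[C:1]1C=O`, which bears C1, C2, C5, H10, C10, C11, H5 and C13, and partner B is `O=C1[CH:4]=[CH:7]C(=O)O1`, which bears C4 and C7. Of the occupied levels, the calculation places the HOMO of partner A at -6.2 eV at B3LYP-D3(BJ)/def2-SVP beside the HOMO of partner B at -8.3 eV at B3LYP-D3(BJ)/def2-SVP. The empty counterparts are the LUMO of partner A at -1.8 eV at B3LYP-D3(BJ)/def2-SVP and the LUMO of partner B at -3.3 eV at B3LYP-D3(BJ)/def2-SVP. Crossing the two pairs, the gap from the HOMO of partner B to the LUMO of partner A at B3LYP-D3(BJ)/def2-SVP, 6.5 eV, is larger than the gap from the HOMO of partner A to the LUMO of partner B at B3LYP-D3(BJ)/def2-SVP, 2.9 eV.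

As drawn, from left to right, this step is a transfer of two hydrogens from a dihydroarene to an alkene, drawn as one step.

Now the structures themselves. Partner A is a six-membered ring with a methyl group on C11 and a formyl group on C1. C11-C2 and C13-C1 are drawn double, and between them the ring holds two neighbouring saturated carbons, C5 and C10, each bearing one of the hydrogens that travel, H5 on C5 and H10 on C10. The methyl and formyl groups stand on ring carbons that carry neither of the travelling hydrogens. Partner B is a five-membered ring of four carbons and one oxygen, with its double bond C4-C7 lying between two carbonyl groups. Two bonds form, H5-C4 and H10-C7, and two break, H5-C5 and C10-H10. C4-C7 drops to a single bond.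

How long are these four bonds at the saddle point, how far has each come, and do the two hydrogens move in step? Which partner gives up charge, and what does it cost to bend each partner into shape?

The bond orders are of Wiberg's kind, in the IAO basis and the charges are IAO charges, at B3LYP-D3(BJ)/def2-SVP. The saddle point has lengths of 1.48 Å for H5-C4 and 1.49 Å for H10-C7 and 1.30 Å for H5-C5 and 1.29 Å for C10-H10 at the transition state. On average the four forming and breaking bonds stand at 40% of their change in bond order. H5-C5 and C10-H10 are about equally far along at the transition state. The saddle point is central. The calculation assigns a synchronicity of 0.97 at the transition state. The path runs in one stage. Along the path H5-C4 and H10-C7 change together, and along the path H5-C5 and C10-H10 change together. Elsewhere in the framework, the optimised structure has C4-C7 with a bond order of 1.32 at the transition state and C5-C10 with a bond order of 1.13.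

As to the direction of charge, partner A has given up 0.26 e of charge at the transition state, and partner B has taken up 0.26 e of charge at the transition state.

The cost of shape comes next, and with it the convention for energies: unless the sentence names something else, read every energy as free energy (harmonic, 1 atm) at PBE0-D3(BJ)/def2-SVP on geometries from B3LYP-D3(BJ)/def2-SVP in the gas phase and every barrier as measured from the separated molecules. The electronic distortion energy of partner B at B3LYP-D3(BJ)/def2-SVP in the gas phase, 11.2 kcal/mol, is smaller than that of partner A, 32.8 kcal/mol. Against that cost stands an electronic interaction energy of -26.7 kcal/mol between the two distorted partners at the transition state at B3LYP-D3(BJ)/def2-SVP in the gas phase.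

How high is the climb? The barrier in free energy (harmonic, 1 atm) above the separated molecules in the gas phase, always with the saddle point and the minima on both sides as optimised at B3LYP-D3(BJ)/def2-SVP, comes to 25.6 kcal/mol at B3LYP-D3(BJ)/def2-SVP, 37.9 kcal/mol at B3LYP/6-31G(d), 28.3 kcal/mol at B3LYP-D3(BJ)/6-31G(d), 30.3 kcal/mol at ωB97X-D/def2-SVP and 22.6 kcal/mol at PBE0-D3(BJ)/def2-SVP. Where does the step end? It ends at a reaction energy of -39.2 kcal/mol at PBE0-D3(BJ)/def2-SVP//B3LYP-D3(BJ)/def2-SVP in the gas phase, in free energy (harmonic, 1 atm), between the separate, relaxed molecules of the two sides. For steps of this kind the more reliable ωB97M-V/def2-TZVP puts the barrier about 7 kcal/mol higher than ωB97X-D/def2-SVP does.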